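`FC(F)(F)c1cccc(C[C:4]#[CH:8])c1.C[BH:6]C`

The terminal carbon C8 of the alkyne carries a single hydrogen, while its neighbour C4 carries a methylene group that joins it to a benzene ring; on that ring a trifluoromethyl group stands meta to the methylene group. The boron atom B6 of the other partner carries two methyl groups and the hydrogen H6. The reaction as drawn is `FC(F)(F)c1cccc(C[C:4]#[CH:8])c1.C[BH:6]C>>C[B:6](C)/[CH:8]=[CH:4]/Cc1cccc(C(F)(F)F)c1`. The step drawn here, read from left to right, is a hydroboration of an alkyne by a free monomeric borane, boron and hydrogen adding to one side over four centres. Four atoms take part in the change: C8, C4, B6 and H6. Two bonds form, C8-B6 and C4-H6, and one breaks, B6-H6. Between C8 and C4 the left side has a triple bond and the right side a double bond. On the right, boron sits on the terminal carbon C8, hydrogen (the former H6) sits on C4, and the methylene group stands across the double bond from boron. The two methyl groups stay on boron, and the ring with its trifluoromethyl group stays untouched by any drawn change. Three things are left open by the drawing: the height of the barrier, the place of the transition state and the order in which the bonds change.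

By bond order is meant the Wiberg bond order in the IAO basis. What follows is electronic energy at B3LYP-D3(BJ)/def2-SVP in the gas phase, with each barrier counted from the complex of the two partners, wherever nothing else is named. With these conventions in place, the path can be followed from the reactant end. Where on the path does the transition state lie? The transition state is reached at 34% of the stretch of the path in which the bonds change. There the atoms to look at are C8, B6 and H6, with C4 as the partner of H6: the point at 34% of the stretch of the path in which the bonds change has an electronic energy at B3LYP-D3(BJ)/def2-SVP in the gas phase of 5.9 kcal/mol above the complex of the two partners, with 1.77 Å for C8-B6 (bond order 0.55), 1.86 Å for C4-H6 (0.11), 1.25 Å for B6-H6 (0.77). The step has a barrier of 5.9 kcal/mol above the complex of the two partners, in electronic energy at B3LYP-D3(BJ)/def2-SVP in the gas phase. Beside it stands a barrier of 6.5 kcal/mol above the complex of the two partners, in electronic energy at ωB97M-V/def2-TZVP//B3LYP-D3(BJ)/def2-SVP in the gas phase. Is this transition state early or late in bond order? At the transition state the three forming and breaking bonds stand, on average, at 28% of their change in bond order; under 40% counts as early and over 60% as late, so it is early; the per cent of the stretch measures something else, the place on the way. Which of the two new bonds has come further at the transition state? At the transition state, C4-H6 is less advanced than C8-B6, and C8-B6 is further along than B6-H6 at the transition state.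

Do the bonds change together or one after the other? Along the path C4-H6 lags behind C8-B6. Bond by bond, C8-B6 is half changed at 34% of the stretch of the path in which the bonds change, C4-H6 is half changed at 51% of that stretch, and B6-H6 is half changed at 48% of that stretch. Along the path the bonds change in one stage. The next atoms to look at are H6 and its two neighbours on the drawing, C4 and B6: the point at 98% of the stretch of the path in which the bonds change has an electronic energy at B3LYP-D3(BJ)/def2-SVP in the gas phase of 30.4 kcal/mol below the complex of the two partners, with 1.57 Å for C8-B6 (bond order 0.98), 1.11 Å for C4-H6 (0.89), 2.08 Å for B6-H6 (0.04). The path goes on beyond the point at 98% of that stretch: the energy there is still 18.1 kcal/mol above the minimum at the product end of the path. For the step as drawn, the calculation gives a reaction energy of -48.5 kcal/mol between the minima at the two ends of the path, in electronic energy at B3LYP-D3(BJ)/def2-SVP in the gas phase.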